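What sits on the reacting atoms? In `C[C:5](=[O:3])/[CH:8]=[CH:1]\[O:7][CH:4]=O>>C/[C:5]([O:3][CH:4]=O)=[CH:8]/[CH:1]=[O:7]` the atom C4 carries a hydrogen and a doubly bonded oxygen, and it is joined through O7 to the chain C1, C8 and C5, which ends in the ketone carbon C5 with its oxygen O3 and a methyl group. The phenyl member, `C[C:5](=[O:3])/[CH:8]=[CH:1]\[O:7][C:4](=O)c1ccccc1`, is the same chain with a phenyl group on C4 in place of that hydrogen. The one change therefore sits on the atom where both drawn bond changes meet: O3-C4 forms and O7-C4 breaks. Along the chain, C1-O7 and C5-C8 rise to double bonds, while O3-C5 and C8-C1 drop to single bonds.

What should a phenyl group on that atom do? From the structures one would expect the hydrogen to leave C4 open to O3. The forecaster reasoned that a phenyl ring would conjugate with the carbonyl in the reactant and make C4 less eager for the oxygen. It expected the ring to twist at the transition state and give up that conjugation. The forecaster concluded that the hydrogen member should have the lower barrier. It reasoned that the gap should stay limited because C4 would never become a fully tetrahedral intermediate.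

Barriers are counted from the reactant at its lowest located minimum; unless something else is named they are given in electronic energy, in the gas phase, at ωB97M-V/def2-TZVP//B3LYP-D3(BJ)/def2-SVP. Concerning the order of the two members, the blind forecast that the hydrogen member would have the lower barrier holds: the barrier in electronic energy above the reactant at its lowest located minimum at ωB97M-V/def2-TZVP//B3LYP-D3(BJ)/def2-SVP in the gas phase for the phenyl member, 20.8 kcal/mol, is higher than that for the hydrogen member, 15.9 kcal/mol. The blind forecast of 3.0 kcal/mol for the gap by which the hydrogen member would lie below the other, both barriers taken in electronic energy above the reactant at its lowest located minimum at ωB97M-V/def2-TZVP//B3LYP-D3(BJ)/def2-SVP in the gas phase, came out 1.9 kcal/mol too small, which counts as a hit. How far apart do the computed barriers stand? The barrier in electronic energy above the reactant at its lowest located minimum at ωB97M-V/def2-TZVP//B3LYP-D3(BJ)/def2-SVP in the gas phase of the phenyl member lies 4.9 kcal/mol above that of the hydrogen member.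

That leaves the transition states, and each has to be inspected bond by bond. How far is O3 from C4? O3-C4 at the transition state of the phenyl member, 1.77 Å, is longer than that bond at the transition state of the hydrogen member, 1.71 Å. And O7, the oxygen that departs? O7-C4 at the transition state of the phenyl member, 1.76 Å, is longer than that bond at the transition state of the hydrogen member, 1.70 Å. Within each member, how do the two distances compare? O3-C4 at the transition state of the hydrogen member, 1.71 Å, and O7-C4, 1.70 Å, are about the same, and O3-C4 at the transition state of the phenyl member, 1.77 Å, and O7-C4, 1.76 Å, are about the same. Where on the path does the saddle point stand? The transition state is central in both members.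

What sits on C4 itself? Before any charge is read, bond orders are Wiberg bond orders in the IAO basis and charges are IAO charges, at B3LYP-D3(BJ)/def2-SVP. The charge on C4 at the transition state of the hydrogen member, 0.42 e, is more negative than that at the transition state of the phenyl member, 0.53 e. Turning to the two oxygens, the two members are about the same in the charge on O3 and the charge on O7, all at the transition state. And where does the step end? The reaction energy in electronic energy between the separate, relaxed molecules of the two sides at ωB97M-V/def2-TZVP//B3LYP-D3(BJ)/def2-SVP in the gas phase for the hydrogen member, 2.7 kcal/mol, and that for the phenyl member, 3.1 kcal/mol, are about the same.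

Does the O7-C4 distance at the transition state go along with the barrier in this pair?

In this pair the lower barrier in electronic energy above the reactant at its lowest located minimum at ωB97M-V/def2-TZVP//B3LYP-D3(BJ)/def2-SVP in the gas phase goes with the shorter O7-C4 distance at the transition state.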